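A benzene ring joined by a single bond to the pyridine ring of a fused bicyclic core forms the axis of compound P, `[cH:3]1ccc[c:1]([c:7]1-[c:5]1[n:4]c2n(-c3ccccc3)nc(C)c2c(-c2c(cccc2)O)[c:6]1C#N)[CH3:2]`. In each the step is the passage of two joined aromatic rings through a common plane. In compound P the pyridine ring shares an edge with a five-membered ring that has two adjacent nitrogen atoms and carries a methyl group and a phenyl group, while the carbon bonded to C6 holds a phenol ring. Both energies and geometries are those of OrbMol v2 (a neural network potential). Of the four atoms beside the axis of compound P, C1 bears a methyl group, C3 bears a hydrogen, C6 bears a cyano group and N4 is bare. In the flat form of compound P C1 lines up with N4, and C3 with C6. In the starting form the twist about C7-C5 of compound P is about 55°, at the top of the barrier 1°, in the final form about 60°.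

Compound Q, `[cH:13]1ccc[c:8]([c:14]1-[c:9]1[n:10][nH]c(=S)[n:12]1/N=C/c1c(O)ccc(c1)O)[CH3:11]`, pairs a methyl-bearing benzene ring with a five-membered triazole ring through the single bond C14-C9. The second carbon of the triazole ring bears a doubly bonded sulfur atom, and the imine chain on N12 ends in a dihydroxybenzene ring. Of the four atoms beside the axis of compound Q, C13 bears a hydrogen, C8 bears a methyl group, N10 is bare and N12 bears a nitrogen substituent. At the top of the barrier C8 of compound Q faces N10 and C13 faces N12. In the starting form the twist about C14-C9 of compound Q is about 50°, at the top of the barrier 6°, in the final form about 70°.

Compound R, `[c:15]1(-[c:21]2[c:18](ccc[cH:16]2)Cl)[cH:19]s/c([n:20]1[CH3:17])=N\C(=O)c1ccccc1`, links a chlorine-bearing benzene ring to a five-membered thiazole ring through the single bond C15-C21. The sulfur atom of that ring is bonded to C19 and to the ring carbon that carries an imine nitrogen, and this nitrogen holds a benzoyl group. Of the four atoms beside the axis of compound R, N20 bears a methyl group, C19 bears a hydrogen, C18 bears a chlorine and C16 bears a hydrogen. At the top of the barrier N20 of compound R faces C16 and C19 faces C18. The twist of one ring against the other of compound R goes from about 70° in the starting form to 0° at the top of the barrier and to about 70° in the final form.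

Across the set, the axis links a benzene ring to a pyridine ring once and to a five-membered ring twice. How do the barriers of these rotations rank? The measure is gas-phase electronic energy, from the starting minimum. The path passes through a saddle point 9.5 kcal/mol above the start for compound P. Each barrier comes from one starting conformer only. On the edge where C1 of compound P faces N4, the closest contact at the top of the barrier is H2···N4 at 2.44 Å. End minus start of compound P is 0.3 kcal/mol, too little to call one the lower. Next comes a 4.1 kcal/mol barrier for compound Q. On the edge where C8 of compound Q faces N10, the closest contact at the top of the barrier is H11···N10 at 2.51 Å. The end minus the start of compound Q comes to 0.2 kcal/mol, and the two count as level. The potential approximates ωB97M-V/def2-TZVPD. Last stands a climb of 14.5 kcal/mol to the saddle point for compound R. Each molecule has one computed saddle point here, and others may exist. Where N20 of compound R passes C16, H17···H16 closes to 1.93 Å at the top of the barrier. The molecules differ in more than the groups beside the axis. The end minus the start of compound R comes to 0.0 kcal/mol, and the two count as level. Ranked by rising barrier: compound Q, compound P, compound R.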